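`FC(F)(F)[C:9]#[N+:4][O-:5].CO/[CH:3]=[CH:7]\C`

The trifluoromethyl group sits on C9 of `FC(F)(F)[C:9]#[N+:4][O-:5]`, and the only other bond at C9 is the one to N4, drawn as a triple bond. N4 bears the formal positive charge and is joined to O5, which bears the formal negative charge and carries no substituent. This molecule is trifluoroacetonitrile oxide, and its chain of three atoms, C9, N4 and O5, reacts at its two ends, C9 and O5. The partner, `CO/[CH:3]=[CH:7]\C`, is (Z)-methoxypropene. Its double bond joins C3 and C7, and each of these carbons carries one hydrogen. C3 bears the methoxy group, C7 bears the methyl group, and the two groups stand on the same side of the double bond as drawn. The whole change is written `FC(F)(F)[C:9]#[N+:4][O-:5].CO/[CH:3]=[CH:7]\C>>CO[C@@H:3]1[O:5][N:4]=[C:9](C(F)(F)F)[C@@H:7]1C`. Two new bonds are drawn between the partners: C9-C7 forms, joining the carbon with the trifluoromethyl group to the carbon with the methyl group, and O5-C3 forms, joining the terminal oxygen to the carbon with the methoxy group. In the same step, C9-N4 drops to a double bond and C7-C3 drops to a single bond. The drawn product carries no formal charges. This product, `CO[C@@H:3]1[O:5][N:4]=[C:9](C(F)(F)F)[C@@H:7]1C`, is an isoxazoline, a ring of five atoms that runs O5, N4, C9, C7, C3 and back to O5. The trifluoromethyl group stays on C9, the ring carbon bonded to N4. The methyl group stays on C7, which lies in the ring between C9 and C3. The methoxy group stays on C3, which therefore carries two oxygens: O5 of the ring and the oxygen of the methoxy group. This reaction's class has a card, which rests on 43 reactions of our own computing; each is, as drawn, a 1,3-dipolar cycloaddition of a nitrile oxide to an alkene, and has a path that joins its two ends; all of them pair a nitrile oxide with a (Z)-1,2-disubstituted alkene, and vary in the group on the nitrile oxide's carbon and in the (Z) group across the double bond from the methyl group. At ωB97M-V/def2-TZVP//B3LYP-D3(BJ)/def2-SVP in the gas phase, all energies are electronic; a barrier counts from the separated molecules. The card's median barrier is 10.3 kcal/mol, and eight of ten of its barriers lie between 7.0 kcal/mol and 14.9 kcal/mol. Tried on its own members, each left out in turn, the median of the others misses the calculated barrier by 2.7 kcal/mol on the mean; 37% of these estimates lie within two kcal/mol. Made without this reaction, the estimate is 10.3 kcal/mol. Its calculated barrier is 8.1 kcal/mol. Against the card's middle eight tenths this barrier lies inside the span. The estimate came out 2.2 kcal/mol too high, a miss about as large as the card's mean error of 2.7 kcal/mol. At the saddle point, C9-C7 measures 2.18 Å to 2.34 Å in eight of ten of the card's reactions, 2.25 Å by the card's estimate and 2.24 Å in the calculation; O5-C3 measures 2.32 Å to 2.65 Å in eight of ten of the card's reactions, 2.47 Å by the card's estimate and 2.73 Å in the calculation. The saddle point is early, judged by how far the bond changes have come.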